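We have two triazoles on the board, `N[c:4]1[cH:1][nH:2][n:8][n:6]1` and `CC[c:4]1[cH:1][nH:2][n:8][n:6]1`. Each is a five-membered ring, and the two differ in one group: an amino group on C4 in one, an ethyl group on C4 in the other. C4 is itself a reacting atom, bonded to N6 and to C1. Next to it, C1 carries a hydrogen and is bonded to N2. Two ring bonds break, C4-N6 and C1-N2, and the ring comes apart into an alkyne and a chain of three nitrogens. For the amino member we can write the whole step as `N[c:4]1[n:6][n:8][nH:2][cH:1]1>>N[C:4]#[CH:1].[N-:6]=[N+:8]=[NH:2]`. The changed group stays on C4 and ends up on one alkyne carbon.

What should such a group do? The forecaster reasoned that N6 would draw electron density toward itself as the azide fragment leaves. C4 should then be left electron-poor as its bond to N6 stretches. The forecaster expected the lone pair of the amino group to feed C4 and stabilise the transition state. The ethyl group should offer weak help at most. The forecaster also reasoned that the amino group would stabilise the reactant ring, and that the alkyne bearing it would be a less comfortable product. The forecaster judged that these effects would offset part of the gain at the transition state. The forecaster concluded that the transition-state effect would dominate, and that the amino member would have the lower barrier.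

Barriers are counted from the minimum at the reactant end of the path; unless something else is named they are given in electronic energy, in the gas phase, at ωB97M-V/def2-TZVP//B3LYP-D3(BJ)/def2-SVP. As for the order of the two members, the blind forecast that the amino member would have the lower barrier does not hold: the barrier in electronic energy above the minimum at the reactant end of the path at ωB97M-V/def2-TZVP//B3LYP-D3(BJ)/def2-SVP in the gas phase for the ethyl member, 91.7 kcal/mol, is lower than that for the amino member, 93.3 kcal/mol. From one member to the other, the barrier in electronic energy above the minimum at the reactant end of the path at ωB97M-V/def2-TZVP//B3LYP-D3(BJ)/def2-SVP in the gas phase of the ethyl member lies 1.6 kcal/mol below that of the amino member. On the size of that gap, the blind forecast of 4.0 kcal/mol for the gap by which the amino member would lie below the other, both barriers taken in electronic energy above the minimum at the reactant end of the path at ωB97M-V/def2-TZVP//B3LYP-D3(BJ)/def2-SVP in the gas phase, came out 5.6 kcal/mol too large.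

What does each transition state look like? We take the bond on the substituted carbon, C4-N6, and then the other breaking bond, C1-N2. The bond orders are of Wiberg's kind, in the IAO basis, at B3LYP-D3(BJ)/def2-SVP. C1-N2 and C4-N6 are about equally far along at the transition state of the amino member. At the transition state of the ethyl member, C1-N2 and C4-N6 are about equally far along. Setting the two members side by side, the two members are about the same in the mean share of their change in bond order that the two breaking bonds have made, the share of its change in bond order that C4-N6 has made, the share of its change in bond order that C1-N2 has made and the synchronicity, all at the transition state. Along the path, the transition state is late in both members.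

Where does the step end? The amino member leaves `C#CN` and the ethyl member leaves `C#CCC`, each beside `[N-]=[N+]=N`. On the whole step, the reaction energy in electronic energy between the minima at the two ends of the path at ωB97M-V/def2-TZVP//B3LYP-D3(BJ)/def2-SVP in the gas phase for the amino member, 67.9 kcal/mol, is higher than that for the ethyl member, 65.4 kcal/mol.

One last pair goes on the board: the barriers from the geometry optimisations themselves. The amino member has a barrier for the amino member of 88.0 kcal/mol in electronic energy above the minimum at the reactant end of the path at B3LYP-D3(BJ)/def2-SVP in the gas phase. The ethyl member has a barrier for the ethyl member of 86.8 kcal/mol in electronic energy above the minimum at the reactant end of the path at B3LYP-D3(BJ)/def2-SVP in the gas phase.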